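Which bonds have to be made and broken in the step `[N-:5]=[N+:2]=[O:9].CC(C)C[CH:4]=[C:8](C)C>>CC(C)C[C@@H:4]1[O:9][N:2]=[N:5][C:8]1(C)C`?

As drawn, from left to right, this step is a 1,3-dipolar cycloaddition of nitrous oxide to an alkene.

O9-C4 and N5-C8 are the new bonds on the product side, and no atom loses a partner it had on the left. C4-C8 drops to a single bond, and O9-N2 drops to a single bond.

Now take the molecules one at a time. Nitrous oxide is a chain of three atoms, N5, N2 and O9, with N2 in the middle and a double bond on each side of it. It is drawn with a formal positive charge on N2 and a formal negative charge on N5. The alkene has eight carbon atoms and its double bond lies between C4 and C8. C8 carries two methyl groups, while C4 carries one hydrogen and an isobutyl group.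

On the right stands one molecule, which holds every atom of the two on the left. Its five-membered ring reads C4, O9, N2, N5, C8 and back to C4, with a double bond between the two nitrogen atoms. Every atom in it is drawn uncharged. C4 is a stereocentre in this product, drawn with one defined configuration.

Both levels are run on one set of geometries, from B3LYP-D3(BJ)/def2-SVP; by reaction energy is meant the difference between the separate, relaxed molecules of the two sides; electronic energies in the gas phase are used throughout.

At B3LYP-D3(BJ)/def2-SVP this step's reaction energy is -8.7 kcal/mol; at B3LYP-D3(BJ)/def2-TZVP it is -4.3 kcal/mol: a shift of +4.4 kcal/mol.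

For this class (152 counted steps), the median shift is +4.0 kcal/mol and eight of ten fall between +3.4 kcal/mol and +4.7 kcal/mol; this step, one of those counted, lies inside that span.

With a further step of this class in hand, add 4.0 kcal/mol to the value at B3LYP-D3(BJ)/def2-SVP, and the result estimates its reaction energy at B3LYP-D3(BJ)/def2-TZVP, with a margin of 0.7 kcal/mol, that span's farthest reach from its median; it is the shift's spread that the margin measures: how near either level comes to the true value is another matter.

On this step: -8.7 kcal/mol plus 4.0 kcal/mol gives -4.7 kcal/mol, where B3LYP-D3(BJ)/def2-TZVP gives -4.3 kcal/mol; 0.4 kcal/mol apart, inside the margin. This step's reaction energy is better taken from ωB97M-V/def2-TZVP, which on the same geometries gives -13.8 kcal/mol.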